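Which bonds change in the step `C[S:8]C(F)(F)F.FC(F)(F)c1cccc([C:7](=[O:1])[O:2][OH:9])c1>>C[S@@:8](C(F)(F)F)=[O:9].FC(F)(F)c1cccc([C:7]([OH:1])=[O:2])c1`, and how high is its barrier?

As drawn, from left to right, this step is an oxidation of a sulfide or thiophene at sulfur by a peracid.

S8-O9 and H9-O1 have to form, and O9-H9 and O9-O2 have to break. Two molecules stand on the left. The sulfide `C[S:8]C(F)(F)F` has S8 bonded to a methyl group and a trifluoromethyl group, and S8 bears no oxygen. The peracid `[O:1]=[C:7]([O:2][OH:9])c1cccc(C(F)(F)F)c1` has a benzene ring with two substituents in a meta relationship: a trifluoromethyl group and the peracid group. In the peracid group, C7 is bonded to a ring carbon, double-bonded to O1 and single-bonded to O2. O2 is single-bonded to O9, and O9 carries H9, so O1, O2, O9 and H9 all belong to one molecule at the start.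

O9 is the atom that passes from the peracid to the sulfur. H9 stays within the peracid's own atoms and moves from O9 to O1. The two bonds at C7 remain in place but change their order: O2-C7 rises to a double bond, and C7-O1 drops to a single bond.

New on the right is the S8-O9 bond, drawn as a double bond, at a sulfur that bears its methyl group, its trifluoromethyl group and O9, with a defined configuration. The peracid has become a carboxylic acid, in which C7 bears O2 as the carbonyl oxygen and O1 now carries the former H9. The benzene ring and both trifluoromethyl groups have no bond that changes in this step.

Counted from the separated molecules: electronic energies, gas phase, geometries from B3LYP-D3(BJ)/def2-SVP throughout.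

-3.2 kcal/mol: by so much this step's barrier moves from M06-2X/def2-TZVP, 23.8 kcal/mol, to ωB97M-V/def2-TZVP, 20.6 kcal/mol.

For that change the class's median is -3.1 kcal/mol over 68 steps computed alike; eight of ten lie between -3.6 kcal/mol and -2.9 kcal/mol; this step lies inside that span.

In eight of ten or more of these steps the class's median, added to the barrier at M06-2X/def2-TZVP, gave the barrier at ωB97M-V/def2-TZVP to within 0.5 kcal/mol: on a next step of the class computed alike allow for that much.

On this step itself 23.8 kcal/mol with the median added gives 20.7 kcal/mol, 0.1 kcal/mol from the 20.6 kcal/mol at ωB97M-V/def2-TZVP: within that allowance; taken as it is, the barrier at M06-2X/def2-TZVP misses that at ωB97M-V/def2-TZVP by 3.2 kcal/mol; this step is itself among the 68 steps counted.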